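Bonds to deal with in `CCOc1cc[c:7]([N+:1]#[C-:9])cc1>>CCOc1cc[c:7]([C:9]#[N:1])cc1`: C7-C9 has to be made and C7-N1 has to be broken. The step drawn here, read from left to right, is a rearrangement of an isocyanide to a nitrile.

Notes on the left side of the arrow. The reactant is a benzene ring carrying two groups: an ethoxy group on one ring carbon and, on the ring carbon straight across from it, the isocyano group. That second ring carbon is C7. C7 is joined to N1, and N1 is joined by a triple bond to the terminal carbon C9. As drawn, N1 carries a formal plus charge and C9 a formal minus charge. N1 has exactly two neighbours, C7 and C9. C9 has N1 as its one neighbour, with no hydrogen and no substituent on it.

Now the right side. The ring is the same six-membered ring, and the ethoxy group has stayed where it was. C7 is now joined to C9, C9 is joined by a triple bond to N1, and N1 is the terminal atom. This is the cyano group, and the drawing has no formal charges left on it.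

Bookkeeping, for later. Both sides contain exactly the same atoms, and the whole change stays inside a single molecule, with no second partner drawn. One bond forms, C7-C9, and one bond breaks, C7-N1. The triple bond between N1 and C9 is drawn on both sides and stands outside the list of changes. What turns round is the order of the two atoms on the ring: N1 then C9 going outward from C7 on the left, C9 then N1 on the right.

What sits at the reacting atoms: C7 is a ring carbon on both sides, and its two ring neighbours each bear a hydrogen. N1 and C9 carry nothing beyond each other and C7. The ethoxy group stands para to C7 on both sides of the arrow.

Counted from the minimum at the reactant end of the path, the energies are electronic, at B3LYP-D3(BJ)/def2-SVP in the gas phase; how far a bond has come is measured by the share made of its change in Wiberg bond order from end to end of the path. 41.5 kcal/mol up to the saddle point, -20.1 kcal/mol from end to end of the path. The saddle point in numbers: C7-C9 1.62 Å (bond order 0.72) and C7-N1 1.81 Å (bond order 0.42). At the saddle point the two forming and breaking bonds have come 63% of their way on the mean; its class, 195 steps computed alike, has a median of 61%, with eight of ten from 53% to 62%: this step lies at the upper edge of that span, within a point of its end. Taken class by class, 87 classes computed alike: the classes' saddle points lie at a median of 27% in the third with the most downhill median reaction energies (-107.9 kcal/mol to -31.5 kcal/mol), 39% in the middle third, 51% in the third at the uphill end (-9.5 kcal/mol to +39.7 kcal/mol); this step's class, at -19.3 kcal/mol, belongs to the middle third; for related steps textbooks know this direction, the more downhill the earlier the saddle point, as the Hammond postulate. Eight of ten or more of the steps of this step's class keep within 8 points of its median; allow for as much on a next step of the class.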